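Notes on this step, as drawn: `C1CC1[NH2+:6][BH3-:9].CC/[CH:7]=[N:1]/C>>C1CC1[NH:6][BH2:9].CC[CH2:7][NH:1]C`. The step drawn here, read from left to right, is a transfer of two hydrogens from an amine borane to an imine.

Bonds to make: H6-N1 and H9-C7. Bonds to break: H6-N6 and B9-H9. On the left, `[BH3-:9][NH2+:6]C1CC1` is the amine borane: N6 carries a cyclopropyl group, H6 and one further hydrogen, and is bonded to B9, which holds H9 and two further hydrogens. As drawn, N6 has a formal plus charge and B9 a formal minus charge. Its partner `CC/[CH:7]=[N:1]/C` is a neutral imine: C7 bears an ethyl group and one hydrogen, and N1 bears a methyl group. H6 passes from N6 to N1, and H9 passes from B9 to C7. C7-N1 drops to a single bond. On the right, `[BH2:9][NH:6]C1CC1` has N6 bonded to the cyclopropyl group, B9 and one hydrogen, and B9 holds two hydrogens; neither atom bears a formal charge. The other product, `CC[CH2:7][NH:1]C`, is a neutral amine: C7 is now a methylene carbon between the ethyl group and N1, with the former H9 as one of its two hydrogens, and N1 carries the methyl group, the former H6 and the resulting propyl chain.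

A reaction energy is the difference between the separate, relaxed molecules of the two sides; the comparison is of electronic energies in the gas phase; one set of geometries, optimised at B3LYP-D3(BJ)/def2-SVP, serves both levels. For this step the calculation gives a reaction energy of -26.5 kcal/mol at M06-2X/def2-TZVP and of -25.5 kcal/mol at ωB97M-V/def2-TZVP, a shift of +1.0 kcal/mol. For this class (127 counted steps), the same change of level shifts the reaction energy by +1.2 kcal/mol in the median, by +0.8 kcal/mol to +1.6 kcal/mol in eight of ten; this step, one of those counted, lies inside that span. On a further step of the class, the reaction energy at ωB97M-V/def2-TZVP is estimated as the one at M06-2X/def2-TZVP plus 1.2 kcal/mol; the margin is 0.4 kcal/mol, as far as that span reaches from the median; that margin is on the change of level alone. This step by the rule: -26.5 kcal/mol plus 1.2 kcal/mol comes to -25.3 kcal/mol, against -25.5 kcal/mol at ωB97M-V/def2-TZVP, a gap of 0.2 kcal/mol, inside the margin.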